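The forecaster thought first of a trimethylsilyl group passing from carbon to oxygen within one molecule. The starting ketone `C[Si:3](C)(C)[CH2:7][C:4](c1ccc(Cl)cc1)=[O:5]` carries Si3 on the methylene carbon C7, which sits next to the carbonyl carbon C4. In `C[Si:3](C)(C)[O:5][C:4](c1ccc(Cl)cc1)=[CH2:7]` the silyl group stands on O5 and C7 has become a terminal methylene end. As drawn, Si3-O5 forms and Si3-C7 breaks. Along the carbon backbone, C7-C4 rises to a double bond. The carbonyl bond C4-O5 drops to a single bond.

The forecaster pictured silicon bound to both C7 and O5 at the saddle point. It reasoned that silicon tolerates an expanded coordination and would accept the oxygen readily. The cost was expected to come from the tight cyclic geometry around silicon and from the partial breaking of the bond to carbon. The forecaster argued that the aryl ring and its chlorine would stabilise the enolate-like fragment somewhat. From this balance the forecaster expected a barrier that heating could overcome, one that would stop the shift at room temperature. For the geometry, the bond from silicon to carbon should be clearly stretched, while the contact from silicon to oxygen was expected to be already fairly developed. The forecaster reasoned that oxygen approaches silicon with ease. On the position of the saddle point, the forecaster judged that the release of energy would be offset by a geometry that should keep both bonds partial at once.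

The optimised saddle point is characterised by a single imaginary frequency of 416i cm-1. In the starting ketone the bond that must give way shows an Si3-C7 distance of 1.92 Å at the reactant end of the path, and the located structure has an Si3-C7 distance of 2.30 Å at the transition state. For this bond, the forecast of 2.35 Å for Si3-C7 is 0.05 Å longer than the calculated value and counts as a hit. The new contact appears with an Si3-O5 distance of 1.98 Å, against an Si3-O5 distance of 1.70 Å at the product end of the path. The blind forecast of 1.98 Å for Si3-O5 at the transition state is exactly the calculated value and counts as a hit.

How far each bond has come needs a definition: bond orders are Wiberg bond orders in the IAO basis and charges are IAO charges, at B3LYP-D3(BJ)/def2-SVP. The computed structure shows Si3-O5 with a bond order of 0.40 at the transition state and Si3-C7 with a bond order of 0.36. Expressed as progress, Si3-O5 has made 53% of its change in bond order, and Si3-C7 has made 56% of its change in bond order. The backbone has C7-C4 with a bond order of 1.36 and C4-O5 with a bond order of 1.33. The analysis also returns a synchronicity of 0.98 at the transition state, and on average the two forming and breaking bonds stand at 55% of their change in bond order at the transition state. As to where the saddle point lies along the path, the blind forecast that the transition state would be central holds: the transition state is central.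

The energies remain, and their convention comes before them: unless something else is named, an energy here is a free energy (low modes after Grimme, 1 M) at ωB97M-V/def2-TZVP on geometries from B3LYP-D3(BJ)/def2-SVP in the gas phase, and a barrier is counted from the reactant at its lowest located minimum. Across the whole step the calculation gives a -9.4 kcal/mol reaction energy in free energy (low modes after Grimme, 1 M) between the separate, relaxed molecules of the two sides at ωB97M-V/def2-TZVP//B3LYP-D3(BJ)/def2-SVP in the gas phase. The climb to the saddle point is a barrier in free energy (low modes after Grimme, 1 M) above the reactant at its lowest located minimum at ωB97M-V/def2-TZVP//B3LYP-D3(BJ)/def2-SVP in the gas phase that comes to 29.4 kcal/mol. Set against this figure, the blind forecast of 28.0 kcal/mol for the barrier in free energy (low modes after Grimme, 1 M) above the reactant at its lowest located minimum at ωB97M-V/def2-TZVP//B3LYP-D3(BJ)/def2-SVP in the gas phase lies 1.4 kcal/mol under the calculated value and counts as a hit.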